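`CC(=O)[C:8]#[N+:1][O-:7].CN(C)[CH:6]=[CH2:4]`

The ring in which the bonds change at the transition state has five atoms, C8, N1, O7, C6 and C4, and the reaction as drawn shows where each of them comes from: `CC(=O)[C:8]#[N+:1][O-:7].CN(C)[CH:6]=[CH2:4]>>CC(=O)[C:8]1=[N:1][O:7][C@H:6](N(C)C)[CH2:4]1`. Three of the five belong to the acetyl nitrile oxide `CC(=O)[C:8]#[N+:1][O-:7]`. C8 carries the acetyl group and is joined to N1 by a triple bond; N1 bears the formal plus charge, and O7, at the other end of the chain, bears the formal minus charge. The other two belong to the enamine `[CH2:4]=[CH:6]N(C)C`. C6 carries the dimethylamino group and one hydrogen, C4 is the methylene end, and a double bond joins them.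

Lay the two molecules side by side and the product settles the connections: C8 goes to C4, the methylene end, and O7 goes to C6, the carbon with the nitrogen on it. Two bonds form, C8-C4 and O7-C6, in the same step. Nothing leaves and nothing is added: every atom of both partners ends up in the one product, `CC(=O)[C:8]1=[N:1][O:7][C@H:6](N(C)C)[CH2:4]1`. C8-N1 drops from a triple to a double bond, and that double bond stays in the new ring. C4-C6 drops to a single bond. The formal charges on N1 and O7 are gone from the drawing, and the product is neutral throughout. Counted round, its ring has five members, with the oxygen and the nitrogen side by side. The acetyl group remains on C8. C4 is now a ring methylene between C8 and C6, and C6, bonded to O7 as well as to the dimethylamino nitrogen, is a stereocentre as drawn.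

No structure was relaxed in a solvent: each number there rests on single points at the gas-phase geometries and is set against the gas phase; energies are electronic, at B3LYP-D3(BJ)/def2-SVP, the barrier counted from the complex of the two partners; 0.5 kcal/mol or less counts as about the same. For this ring closure the calculation gives a barrier of 7.4 kcal/mol in the gas phase. For acetonitrile, the conductor-like model lowers the barrier by 1.3 kcal/mol; SMD lowers it by 0.8 kcal/mol. For toluene, the conductor-like model lowers the barrier by 0.7 kcal/mol; SMD lowers it by 0.1 kcal/mol: the second counts as about the same as in the gas phase. Acetonitrile leaves the barrier 0.6 kcal/mol below where toluene leaves it, both in the conductor-like model. Charges are IAO charges. The labelled atoms are C8, N1 and O7 of the nitrile oxide and C4 and C6 of the enamine, and at them C8-C4 and O7-C6 form, C8-N1 drops from a triple to a double bond and C4-C6 drops to a single bond. At the transition state the labelled atoms bear 0.18 e less charge, signs aside, than at the reactant end of the path. Take 100 steps computed alike whose labelled atoms bear over 0.10 e less charge, signs aside, at the transition state: acetonitrile in the conductor-like model lowers the barrier in 31 of them, leaves it about the same in 38 and raises it in 31; this step is among the 31 with the lower barrier; in SMD acetonitrile lowers this step's barrier.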